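`CO[c:1]1o[cH:8][cH:9][cH:5]1.CC(=O)OC[CH:4]=[O:7]`

We begin with the ring of atoms in which the bonds change, C1, C5, C9, C8, O7 and C4, and we write the step out in full so that everyone can find them: `CO[c:1]1o[cH:8][cH:9][cH:5]1.CC(=O)OC[CH:4]=[O:7]>>CO[C@@:1]12O[C@@H:8]([CH:9]=[CH:5]1)[O:7][C@H:4]2COC(C)=O`. The step drawn here, read from left to right, is a hetero-Diels-Alder reaction of a diene with a heterodienophile. On the left, C1 carries the methoxy group, and the ring oxygen joins C1 to C8. In the partner, C4 is the aldehyde carbon, O7 is its oxygen, and C4 also carries the acetoxymethyl group. Two bonds form, C1-C4 and C8-O7, and the new ring closes. In the product, C5-C9 has risen to a double bond, while C1-C5, C9-C8 and C4-O7 have each dropped to a single bond. At the transition state the reacting atoms form a ring of six, and the shape is endo.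

Now let us put our questions on the board. How high is this saddle point? And when we say "the barrier", which number do we mean?

We need one convention before any number: unless something else is named, an energy here is an electronic energy at ωB97M-V/def2-TZVP on geometries from B3LYP-D3(BJ)/def2-SVP in the gas phase and a barrier is counted from the separated molecules. For our saddle point, the calculation gives a barrier of 21.3 kcal/mol above the separated molecules, in electronic energy at ωB97M-V/def2-TZVP//B3LYP-D3(BJ)/def2-SVP in the gas phase.

Let us take that bare number as the bottom rung and walk through the kinds of energy one at a time. The next rung is a barrier of 23.2 kcal/mol above the separated molecules, in electronic energy with zero-point energy at ωB97M-V/def2-TZVP//B3LYP-D3(BJ)/def2-SVP in the gas phase. Above it on our list stands a barrier of 22.3 kcal/mol above the separated molecules, in enthalpy at ωB97M-V/def2-TZVP//B3LYP-D3(BJ)/def2-SVP in the gas phase. Then we write a barrier of 37.5 kcal/mol above the separated molecules, in free energy (harmonic, 1 atm) at ωB97M-V/def2-TZVP//B3LYP-D3(BJ)/def2-SVP in the gas phase. Beside it we place a barrier of 37.8 kcal/mol above the separated molecules, in free energy (low modes after Grimme, 1 atm) at ωB97M-V/def2-TZVP//B3LYP-D3(BJ)/def2-SVP in the gas phase.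

One more choice remains, and we should define it. The standard state of a free energy for dissolved molecules is the reference concentration at which every species is counted, in place of a reference pressure.

With that reference, our step carries a barrier of 35.7 kcal/mol above the separated molecules, in free energy (harmonic, 1 M) at ωB97M-V/def2-TZVP//B3LYP-D3(BJ)/def2-SVP in the gas phase. Its companion is a barrier of 35.9 kcal/mol above the separated molecules, in free energy (low modes after Grimme, 1 M) at ωB97M-V/def2-TZVP//B3LYP-D3(BJ)/def2-SVP in the gas phase.

Now we leave the structures untouched and change only the method applied to them. What does each method give? With the saddle point and the minima on both sides kept as optimised at B3LYP-D3(BJ)/def2-SVP, the barrier in electronic energy above the separated molecules in the gas phase comes to 17.9 kcal/mol at B3LYP-D3(BJ)/def2-SVP, 17.0 kcal/mol at M06-2X/6-31G(d), 22.2 kcal/mol at ωB97X-D/6-311+G(d,p) and 21.3 kcal/mol at ωB97M-V/def2-TZVP. Taking the shifts one at a time, going from B3LYP-D3(BJ)/def2-SVP to M06-2X/6-31G(d)//B3LYP-D3(BJ)/def2-SVP, in electronic energy in the gas phase, moves the barrier, counted from the separated molecules, by 0.9 kcal/mol: the two values count as about the same. Likewise, going from B3LYP-D3(BJ)/def2-SVP to ωB97X-D/6-311+G(d,p)//B3LYP-D3(BJ)/def2-SVP, in electronic energy in the gas phase, raises the barrier, counted from the separated molecules, by 4.3 kcal/mol.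

Where does the step lead? The path has a 7.2 kcal/mol reaction energy between the minima at the two ends of the path, in electronic energy at B3LYP-D3(BJ)/def2-SVP in the gas phase. It also has a 0.9 kcal/mol reaction energy between the minima at the two ends of the path, in electronic energy at ωB97M-V/def2-TZVP//B3LYP-D3(BJ)/def2-SVP in the gas phase.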